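`C[N+:4](C)([O-:8])[CH2:9]/[CH:1]=[CH:6]/c1ccc(C#N)cc1>>C[N:4](C)[O:8][C@@H:6](c1ccc(C#N)cc1)[CH:1]=[CH2:9]`

`C[N+:4](C)([O-:8])[CH2:9]/[CH:1]=[CH:6]/C1CC1>>C[N:4](C)[O:8][C@@H:6](C1CC1)[CH:1]=[CH2:9]`

Taken from left to right as drawn, each of the two reactions is a [2,3]-Meisenheimer rearrangement of an allylic amine oxide.

The 4-cyanophenyl member and the cyclopropyl member share the same reacting framework. On the left-hand side of each, N4 carries two methyl groups and a formal positive charge, and it is bonded to O8, which carries a formal negative charge. N4 is also bonded to the methylene carbon C9. C9 is joined to C1, and C1 is double-bonded to C6. On the right-hand side of each, N4 and O8 are uncharged, and the chain of three carbons is attached through O8 at its other end.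

The bond changes are the same in both members. C6-O8 forms and C9-N4 breaks. C6-C1 drops to a single bond and C1-C9 rises to a double bond, which makes C9 the methylene end of a vinyl group on C6.

The one group that differs sits on C6. In the 4-cyanophenyl member it is a benzene ring with a cyano group at the ring position opposite the carbon bonded to C6. In the cyclopropyl member it is a three-membered carbon ring. On both sides of both reactions this group is bonded directly to C6, an atom whose bonds change. On the left-hand side C6 is a carbon of the double bond, and on the right-hand side it bears O8 and the vinyl group.

Reaction energies are ranked with their signs, the more negative being the lower, and not ranked at 1.0 kcal/mol or less apart; right-hand side less left-hand side, taken between the reactant and the product, each at its lowest located minimum: that is either member's reaction energy; structures are not part of the comparison: reactants and products are those optimised at B3LYP-D3(BJ)/def2-SVP for both levels; what is compared throughout is the electronic reaction energy in the gas phase.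

At B3LYP/def2-SVP, -12.1 kcal/mol is computed as the reaction energy of the 4-cyanophenyl member, -15.5 kcal/mol as that of the cyclopropyl member, so that the cyclopropyl member lies 3.4 kcal/mol lower.

The reaction energies at B3LYP-D3(BJ)/def2-SVP are -11.5 kcal/mol (the 4-cyanophenyl member) and -14.2 kcal/mol (the cyclopropyl member): the cyclopropyl member is lower in reaction energy by 2.7 kcal/mol.

The difference, the cyclopropyl member's reaction energy less the 4-cyanophenyl member's, is what a formal exchange would cost or give: the cyclopropyl member's reaction forwards together with the 4-cyanophenyl member's backwards.

The 4-cyanophenyl member's reaction energy shifts by +0.6 kcal/mol between B3LYP/def2-SVP and B3LYP-D3(BJ)/def2-SVP; the cyclopropyl member's shifts by +1.3 kcal/mol: the difference goes from -3.4 kcal/mol to -2.7 kcal/mol, a change of 0.7 kcal/mol.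

Within the class (128 counted pairs from 81 reactions), this change of level shifts a reaction energy by 2.2 kcal/mol and the difference within a pair by 0.6 kcal/mol, median sizes; in eight pairs out of ten the difference changes by at most 1.2 kcal/mol; 86 pairs can be ranked at B3LYP/def2-SVP, and at B3LYP-D3(BJ)/def2-SVP the ranking is unchanged in 72, reversed in none and lost, as too close, in 14; the pairs counted for the class include this pair.

On a further pair from this class, the difference at B3LYP-D3(BJ)/def2-SVP can be put equal to the one at B3LYP/def2-SVP, a rule that is off by 1.2 kcal/mol or less eight times out of ten; the lower member stays the lower in 72 of 86 pairs that can be ranked; a difference changes by 0.6 kcal/mol in the median, a reaction energy on its own shifts by 2.2 kcal/mol: at least twice as much; what is measured is the change of level, not the error of either level.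

The rule, applied to this pair, misses by 0.7 kcal/mol, within the 1.2 kcal/mol allowed; the cyclopropyl member stays the lower member, at B3LYP/def2-SVP and at B3LYP-D3(BJ)/def2-SVP.

How often such an estimate holds was counted on some computed cases of the class; for further cases it may hold less often.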